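Exam question: how high are the barriers of the four cycloaddition paths that join one dipole to one alkene, and what goes with those barriers?

All four paths start from the same two molecules, the dipole `C/[CH:9]=[N+:4](/C)[O-:1]` and the alkene `C[C:3](C)=[CH:8]CC#N`. In the dipole, C9 carries a methyl group and a hydrogen, N4 carries the second methyl group and the positive formal charge, and O1 carries the negative formal charge. In the alkene, C3 carries two methyl groups, while C8 carries a hydrogen and the cyanomethyl group. What differs between the paths is which alkene carbon goes to which end of the dipole. Two paths put the cyanomethyl-bearing carbon at oxygen: `C/[CH:9]=[N+:4](/C)[O-:1].C[C:3](C)=[CH:8]CC#N>>C[C@@H:9]1[N:4](C)[O:1][C@H:8](CC#N)[C:3]1(C)C`. There C9-C3 and O1-C8 form, and the drawn ring runs O1, N4, C9, C3, C8. The other two put the cyanomethyl-bearing carbon at carbon: `C/[CH:9]=[N+:4](/C)[O-:1].C[C:3](C)=[CH:8]CC#N>>C[C@@H:9]1[N:4](C)[O:1][C:3](C)(C)[C@@H:8]1CC#N`. There C9-C8 and O1-C3 form, and the drawn ring runs O1, N4, C9, C8, C3. Either way the product has a ring of five atoms, both formal charges are gone, C9-N4 drops to a single bond, and C3-C8 drops to a single bond.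

Each way of joining goes by two names, exo and endo. The four products are `C[C@@H]1N(C)O[C@H](CC#N)C1(C)C` for the exo cyanomethyl-bearing carbon at oxygen path, `C[C@H]1[C@@H](CC#N)C(C)(C)ON1C` for the exo cyanomethyl-bearing carbon at carbon path, `C[C@@H]1[C@@H](CC#N)C(C)(C)ON1C` for the endo cyanomethyl-bearing carbon at carbon path and `C[C@@H]1N(C)O[C@@H](CC#N)C1(C)C` for the endo cyanomethyl-bearing carbon at oxygen path. Three questions are open. How far have the new bonds come at each transition state? How high is each barrier? Does anything in the products go with those barriers?

The bonds come first, and bond orders are Wiberg bond orders in the IAO basis, at B3LYP-D3(BJ)/def2-SVP. Which new bond has come further on the exo path at oxygen? In the calculation, C9-C3 has made 41% of its change in bond order at the transition state of the exo cyanomethyl-bearing carbon at oxygen path, and O1-C8 has made 38% of its change in bond order. C9-C3 and O1-C8 are about equally far along at the transition state of the exo cyanomethyl-bearing carbon at oxygen path, with a synchronicity of 0.96 at the transition state of the exo cyanomethyl-bearing carbon at oxygen path.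

The same question goes to the exo path at carbon, now for the other pair of bonds. Here C9-C8 has made 40% of its change in bond order at the transition state of the exo cyanomethyl-bearing carbon at carbon path, and O1-C3 has made 37% of its change in bond order. At the transition state of the exo cyanomethyl-bearing carbon at carbon path, C9-C8 and O1-C3 are about equally far along, with a synchronicity of 0.96 at the transition state of the exo cyanomethyl-bearing carbon at carbon path.

And the endo path at carbon, with that same pair? The optimised structure has this result: C9-C8 has made 42% of its change in bond order at the transition state of the endo cyanomethyl-bearing carbon at carbon path, and O1-C3 has made 37% of its change in bond order. At the transition state of the endo cyanomethyl-bearing carbon at carbon path, C9-C8 and O1-C3 are about equally far along, with a synchronicity of 0.94 at the transition state of the endo cyanomethyl-bearing carbon at carbon path.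

On the endo path at oxygen, C9-C3 and O1-C8 are the new bonds once more. For this path, C9-C3 has made 41% of its change in bond order at the transition state of the endo cyanomethyl-bearing carbon at oxygen path, and O1-C8 has made 38% of its change in bond order. The computed structure also comes with a synchronicity of 0.96 at the transition state of the endo cyanomethyl-bearing carbon at oxygen path. Where do the four transition states stand on their paths? Here the transition state is early in all four paths.

Now the heights of these four transition states. Unless something else is named, barriers are counted from the separated molecules and given in electronic energy, in the gas phase, at ωB97M-V/def2-TZVP//B3LYP-D3(BJ)/def2-SVP. For the four paths, in rising order of the barrier in electronic energy above the separated molecules at ωB97M-V/def2-TZVP//B3LYP-D3(BJ)/def2-SVP in the gas phase: the endo cyanomethyl-bearing carbon at carbon path, 14.8 kcal/mol, and the exo cyanomethyl-bearing carbon at carbon path, 15.8 kcal/mol, about the same; the exo cyanomethyl-bearing carbon at oxygen path, 18.1 kcal/mol; the endo cyanomethyl-bearing carbon at oxygen path, 20.7 kcal/mol.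

Can one of the two paths at carbon be named over the other? In the calculation, the barrier in electronic energy above the separated molecules at ωB97M-V/def2-TZVP//B3LYP-D3(BJ)/def2-SVP in the gas phase of the endo cyanomethyl-bearing carbon at carbon path and that of the exo cyanomethyl-bearing carbon at carbon path lie 0.9 kcal/mol apart, which counts as about the same. The endo cyanomethyl-bearing carbon at carbon path and the exo cyanomethyl-bearing carbon at carbon path lie too close to name a winner.

How do the paths at oxygen stand beside the endo path at carbon? For the exo partner, the barrier in electronic energy above the separated molecules at ωB97M-V/def2-TZVP//B3LYP-D3(BJ)/def2-SVP in the gas phase of the exo cyanomethyl-bearing carbon at oxygen path lies 3.3 kcal/mol above that of the endo cyanomethyl-bearing carbon at carbon path. For the endo partner, the barrier in electronic energy above the separated molecules at ωB97M-V/def2-TZVP//B3LYP-D3(BJ)/def2-SVP in the gas phase of the endo cyanomethyl-bearing carbon at carbon path lies 5.9 kcal/mol below that of the endo cyanomethyl-bearing carbon at oxygen path. Across all four paths the calculation shows a range of 5.9 kcal/mol between the lowest and the highest value of the barrier in electronic energy above the separated molecules at ωB97M-V/def2-TZVP//B3LYP-D3(BJ)/def2-SVP in the gas phase in the series.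

Next come the products of the four paths: in rising order of the reaction energy in electronic energy between the separate, relaxed molecules of the two sides at ωB97M-V/def2-TZVP//B3LYP-D3(BJ)/def2-SVP in the gas phase: the endo cyanomethyl-bearing carbon at carbon path, -34.9 kcal/mol, and the exo cyanomethyl-bearing carbon at carbon path, -34.6 kcal/mol, about the same; the endo cyanomethyl-bearing carbon at oxygen path, -33.4 kcal/mol, and the exo cyanomethyl-bearing carbon at oxygen path, -33.0 kcal/mol, about the same. Does the reaction energy go along with the barrier here? Among the four paths, in every pair that differs in both, the lower barrier in electronic energy above the separated molecules at ωB97M-V/def2-TZVP//B3LYP-D3(BJ)/def2-SVP in the gas phase goes with the lower reaction energy between the separate, relaxed molecules of the two sides; in one further pair the barrier differs though the reaction energy does not.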